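The path begins at the reactant end, before any bond has started to change, with the step as drawn: `COC(=O)[C:9](C#N)=[N+:8]=[N-:3].Br[C:5]#[CH:6]>>COC(=O)[C@@:9]1(C#N)[N:8]=[N:3][C:5](Br)=[CH:6]1`. The step drawn here, read from left to right, is a 1,3-dipolar cycloaddition of a diazo compound to an alkyne.

The reactant end holds two molecules. The diazo compound `COC(=O)[C:9](C#N)=[N+:8]=[N-:3]` contains a chain of three atoms: C9, N8 and N3. As drawn, a double bond joins C9 to N8 and another joins N8 to N3, with a formal positive charge on N8 and a formal negative charge on N3. Besides N8, C9 bears two groups: a methyl ester group, attached through its carbonyl carbon, and a cyano group, attached through its carbon. N3 is the terminal nitrogen and bears no substituent. The alkyne `[CH:6]#[C:5]Br` contains two carbons, C5 and C6, joined by a triple bond. C5 bears a bromine atom and C6 bears a hydrogen atom.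

Comparing the two sides of the arrow gives the bonds that change. Two new bonds form, C9-C6 and N3-C5, and these join the ends of the diazo chain to the two alkyne carbons. A ring therefore closes through C9, N8, N3, C5 and C6 in the product `COC(=O)[C@:9]1(C#N)[CH:6]=[C:5](Br)[N:3]=[N:8]1`. C9-N8 drops to a single bond, and C6-C5 drops to a double bond. N8-N3 is drawn as a double bond on both sides of the arrow, and the formal charges are absent from the drawn product.

The substituents stay where they were. C9 now has four single bonds, to N8, C6, the ester group and the cyano group, and it carries no hydrogen. C5 retains its bromine atom and is bonded to N3. C6 retains its hydrogen atom and is bonded to C9, so the ring carbon bearing hydrogen stands next to the carbon bearing the ester and cyano groups. The bromine-bearing carbon stands next to the terminal nitrogen of the former diazo chain. At the saddle point, the reacting atoms form a ring of five atoms, and the ester's carbonyl group is s-trans to the reacting C9-N8 double bond.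

How far have C9-C6 and N3-C5 come at the saddle point, and where does this step stand among its like?

Counted from the complex of the two partners, the energies are electronic, at B3LYP-D3(BJ)/def2-SVP in the gas phase; how far a bond has come is measured by the share made of its change in Wiberg bond order from end to end of the path. This step's barrier is 23.1 kcal/mol and its reaction energy -35.5 kcal/mol. The saddle point in numbers: C9-C6 2.25 Å (bond order 0.29) and N3-C5 2.22 Å (bond order 0.29). On the mean the two forming bonds have come 28% of their way at the saddle point; the 233 steps of its class computed alike show a median of 27%, eight of ten between 23% and 30%: this step lies inside that span. These steps split at their median reaction energy, -44.0 kcal/mol: the more downhill half has its saddle points at a median of 25%, the other half at 28%: in this class the bonds have come less far at the saddle points of the more downhill steps; this step is of the less downhill half. Its class beside two others computed alike, in the order of their median reaction energies; each gives that median and the median of how far the bonds have come at the saddle points: this step's own class, 233 steps: -44.0 kcal/mol, 27%; 299 steps of the kind a 1,3-dipolar cycloaddition of a sulfine (a thiocarbonyl oxide) to an alkene: -30.6 kcal/mol, 37%; 284 steps of the kind a four-electron ring opening of a 1-azetine: -6.2 kcal/mol, 46%. At the more reliable ωB97M-V/def2-TZVP the median reaction energy for the 1,3-dipolar cycloaddition of a sulfine to an alkene would be about -27 kcal/mol in place of -30.6 kcal/mol.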